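`O=[C:5]=[CH:8]Br.COC[CH:1]=[O:7]>>COC[C@H:1]1[C@@H:8](Br)[C:5](=O)[O:7]1`

`O=[C:5]=[CH:8]Br.C[CH:1]=[O:7]>>C[C@H:1]1[C@@H:8](Br)[C:5](=O)[O:7]1`

The pair shown is made of two reactions of a single class: from left to right as drawn, a [2+2] cycloaddition of a ketene with a carbonyl compound to a beta-lactone each time.

One group is changed: methoxymethyl in the methoxymethyl member, methyl in the methyl member. On the left-hand side of each reaction stand two molecules: bromoketene, with C5 double-bonded to C8 and the bromine on C8, and an aldehyde, with C1 double-bonded to O7. That aldehyde is methoxyacetaldehyde in the methoxymethyl member and acetaldehyde in the methyl member. On the right-hand side of each stands one molecule, a beta-lactone whose four-membered ring runs C1, C8, C5, O7. The right-hand side has two bonds that the left-hand side lacks: C8-C1 and C5-O7 form. C8-C5 drops to a single bond, and C1-O7 drops to a single bond. On both sides the changed group sits on C1, directly on an atom whose bonds change. In the methoxymethyl member, its methylene carbon is bonded to C1, and the ether oxygen is bonded to that methylene carbon.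

The four reaction energies are electronic energies, computed for the gas phase; reactants and products keep the structures optimised at B3LYP-D3(BJ)/def2-SVP, at whichever level their energy is computed; lower means further towards the negative; at 1.0 kcal/mol or less apart, two reaction energies are too close to call; one definition serves both members: right-hand side less left-hand side, taken between the separate, relaxed molecules of the two sides.

The reaction energies at B3LYP-D3(BJ)/def2-SVP are -37.2 kcal/mol (the methoxymethyl member) and -36.1 kcal/mol (the methyl member): a difference of 1.1 kcal/mol, and the methoxymethyl member lies lower.

The methoxymethyl member's reaction energy at B3LYP-D3(BJ)/def2-TZVP amounts to -31.7 kcal/mol, the methyl member's to -30.4 kcal/mol; the difference comes to 1.3 kcal/mol, and the lower value belongs to the methoxymethyl member.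

Run the methyl member's reaction forwards and the methoxymethyl member's backwards, on paper: the energy of that exchange is the methyl member's reaction energy less the methoxymethyl member's.

The shifts from B3LYP-D3(BJ)/def2-SVP to B3LYP-D3(BJ)/def2-TZVP are +5.5 kcal/mol (the methoxymethyl member) and +5.7 kcal/mol (the methyl member); that takes the difference from +1.1 kcal/mol to +1.3 kcal/mol: a change of 0.2 kcal/mol.

In this class, where 461 pairs of 357 reactions are counted, 0.4 kcal/mol is the median size of a difference's change, 6.2 kcal/mol that of a reaction energy's shift; in eight pairs out of ten the change is 1.1 kcal/mol or less; a lower member can be named at B3LYP-D3(BJ)/def2-SVP in 393 pairs: at B3LYP-D3(BJ)/def2-TZVP the same member is lower in 382, the other in none, and the call is too close in 11; this pair is part of that count.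

Given a further pair from this class, estimate the difference at B3LYP-D3(BJ)/def2-TZVP by the one at B3LYP-D3(BJ)/def2-SVP; eight times out of ten the two lie within 1.1 kcal/mol; in 382 of the 393 ranked pairs the lower member stays the same; for a single reaction energy the median shift is 6.2 kcal/mol, two times the difference's 0.4 kcal/mol or more; the counts compare one setting with the other and give no verdict on either level.

This pair's own difference changes by 0.2 kcal/mol between the two settings, within the rule's 1.1 kcal/mol; the methoxymethyl member stays the lower member, at B3LYP-D3(BJ)/def2-SVP and at B3LYP-D3(BJ)/def2-TZVP.

How often such an estimate holds was counted on some computed cases of the class; for further cases it may hold less often.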